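How high is the barrier for this step, and how long are the two changing bonds at its transition state?

Let us begin with what the forecaster could see: the drawn structures, the list of bonds that change and what was being asked, but none of the calculation's numbers. The reaction as drawn is `C1CC[C@@H]([C@H](C1)NC(=O)c1c[n:2]c2n(c1C)ncc2-c1ccc(C(C)C)cc1)OC.[CH3:8][Br:3]>>C1CC[C@@H]([C@H](C1)OC)NC(c1c(n2ncc(-c3ccc(C(C)C)cc3)c2[n+:2](c1)[CH3:8])C)=O.[Br-:3]`.

Read the drawing slowly. The substrate has a six-membered ring fused to a five-membered ring. The six-membered ring bears the carboxamide group and a methyl group, and the five-membered ring bears the isopropylphenyl group. N2-C8 forms and C8-Br3 breaks. In the product N2 carries a positive charge, and the bromine appears as bromide.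

The drawing shows a halide displacement at carbon by a pyridine-type ring nitrogen.

Now follow the forecaster's thinking. The forecaster reasoned that turning two neutral partners into a cation and an anion would be costly. It reasoned that N2 would be a weaker nucleophile than the nitrogen of simple pyridine, given the carboxamide group and the fused azole ring. The forecaster thought the large framework should spread the positive charge effectively. It also expected the weak contacts between the partners to be partly lost at the transition state. The forecaster judged the weaker nucleophile against the spread of charge and guessed one figure for the barrier. For the geometry, the forecaster reasoned that the ionic separation would call for a clearly stretched C8-Br3. It reasoned that N2-C8 would stay clearly longer than a finished bond, because a weak nucleophile should need the leaving group to have moved off before the new bond grew strong.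

Now we can open the calculation.

Energies and structures were obtained with a neural network potential named OrbMol v2. For the energy, the scale is gas-phase electronic energy, from the two partners' complex, unless noted.

So, how high is the barrier? The calculation shows a 35.5 kcal/mol barrier. The blind forecast of 26.0 kcal/mol for the barrier lies 9.5 kcal/mol under the calculated value. The barrier comes from one initial conformer.

Next come the two changing bonds. Here GFN2-xTB supplied the Wiberg bond orders and the charges. The transition state has N2-C8 with a bond order of 0.40 at the saddle and C8-Br3 with a bond order of 0.52.

Take the carbon-bromine bond now. The optimised structures show a C8-Br3 separation of 1.94 Å at the reactant end of the path and a C8-Br3 distance of 2.52 Å in the transition structure. The forecast of 2.42 Å for C8-Br3 is 0.10 Å shorter than the calculated value.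

That leaves the new bond to the ring nitrogen. Its computed values are an N2-C8 distance of 1.46 Å in the path's last minimum and an N2-C8 distance of 1.91 Å at the saddle point. The guess of 2.00 Å for N2-C8 is 0.09 Å longer than the calculated value. The potential imitates ωB97M-V in def2-TZVPD.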